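How close can a forecast made from the structures alone come to the calculation for this sulfinate?

Let us start with what the forecaster had in front of it: the structures, the bonds that change, the level, the medium and what was asked. It could see no number of the calculation. The step itself is `C[C:7](C)=[CH:3][CH2:6][O:1][S@@:8](=O)c1ccc([N+](=O)[O-])cc1>>C[C:7](C)([CH:3]=[CH2:6])[S@:8](=O)(c1ccc([N+](=O)[O-])cc1)=[O:1]`. The step drawn here, read from left to right, is a [2,3] rearrangement of an allyl sulfinate to an allyl sulfone.

Read the left side slowly. O1 is joined to C6 and to S8. S8 also bears a second oxygen and the nitrophenyl ring. C7 carries two methyl groups and a double bond to C3. Now compare the right side. C7-S8 forms and C6-O1 breaks. C3-C6 rises to a double bond, C7-C3 drops to a single bond, and O1-S8 rises to a double bond. The reacting atoms O1, C6, C3, C7 and S8 form a ring of five atoms.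

From there the forecaster began to reason. The forecaster reasoned that the nitrophenyl group should stabilise the negative charge on the departing sulfinate fragment. That should make the step easier than for a plain alkyl sulfinate. The forecaster expected a barrier pulled toward the lower end of its range by this electron-poor ring. The forecaster thought that the two methyl groups on C7 should stabilise positive character at that end, and that they should also hinder the approach of sulfur. The forecaster argued that trading a weak sulfinate ester for a sulfone should give a central transition state. The forecaster concluded that C6-O1 should be clearly stretched there and that C7-S8 should still be long.

Now we can turn to the calculation, beginning with the energies. Barriers are counted from the minimum at the reactant end of the path; unless something else is named they are given in electronic energy, in the gas phase, at ωB97M-V/def2-TZVP//B3LYP-D3(BJ)/def2-SVP. Overall, the step comes with a reaction energy in electronic energy between the minima at the two ends of the path at ωB97M-V/def2-TZVP//B3LYP-D3(BJ)/def2-SVP in the gas phase that comes to -10.3 kcal/mol. Next is the climb itself. Keeping the structures of the saddle point and of the minima on both sides as B3LYP-D3(BJ)/def2-SVP gave them, the barrier in electronic energy above the minimum at the reactant end of the path in the gas phase is 29.6 kcal/mol at B3LYP-D3(BJ)/def2-SVP, 36.0 kcal/mol at M06-2X/6-311+G(d,p), 37.6 kcal/mol at M06-2X/6-31G(d), 32.6 kcal/mol at M06-2X/def2-TZVP and 30.9 kcal/mol at ωB97M-V/def2-TZVP. The blind forecast of 26.5 kcal/mol for the barrier in electronic energy above the minimum at the reactant end of the path at ωB97M-V/def2-TZVP//B3LYP-D3(BJ)/def2-SVP in the gas phase came out 4.4 kcal/mol too low.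

Then we come to the geometry, one bond at a time. Take the bond that breaks: the path opens with a C6-O1 distance of 1.44 Å at the reactant end of the path, and next comes a C6-O1 distance of 2.09 Å at the transition state. The forecast of 2.05 Å for C6-O1 came out 0.04 Å too short, which counts as a hit. At the other bond, the path closes with a C7-S8 distance of 1.88 Å at the product end of the path, set against a C7-S8 distance of 2.58 Å at the transition state. The forecast of 2.55 Å for C7-S8 came out 0.03 Å too short, which counts as a hit.

That leaves the look of the saddle point, and for this we need one more convention. Charges are IAO charges and bond orders are Wiberg bond orders in the IAO basis, at B3LYP-D3(BJ)/def2-SVP. The two bonds of the drawing carry a C6-O1 bond order of 0.35 at the transition state and a C7-S8 bond order of 0.17. The carbon chain has a C3-C6 bond order of 1.46 beside a C7-C3 bond order of 1.42, and the link between oxygen and sulfur has an O1-S8 bond order of 1.00. C6-O1 has made 63% of its change in bond order, and C7-S8 has made 24% of its change in bond order. On average the two forming and breaking bonds stand at 44% of their change in bond order, with a synchronicity of 0.56 at the transition state. The path runs in one stage, and along the path C7-S8 lags behind C6-O1. The blind forecast that the transition state would be central holds: the saddle point is central.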